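`CC(=O)[CH:8]=[N+:5]=[N-:6].CCC[C:3]#[N:4]`

Every member of this series starts from the same molecule, `CC(=O)[CH:8]=[N+:5]=[N-:6]`. C8 carries one hydrogen and a carbonyl carbon with its methyl group, and C8 is also joined to the diazo unit, with a positive formal charge on N5 and a negative one on N6. The second molecule carries a cyano group, with C3 triple-bonded to N4, and the group on C3 is what varies: a propyl group in `CCCC#N`, a methoxymethyl group in `COCC#N`, a trifluoromethyl group in `N#CC(F)(F)F` and an oxazol-2-yl group in `N#Cc1ncco1`. C8, N5 and N6 keep the same neighbours in all four members, and the varied group stands directly on a reacting atom.

For the propyl member, the reaction as drawn is `CC(=O)[CH:8]=[N+:5]=[N-:6].CCC[C:3]#[N:4]>>CCC[C:3]1=[N:4][N:6]=[N:5][C@H:8]1C(C)=O`. Two bonds form in every member, C8-C3 and N6-N4, and the reacting atoms C8, N5, N6, N4 and C3 make a ring of five atoms at the transition state. No bond breaks as drawn. C8-N5 drops to a single bond, and C3-N4 goes from a triple bond to a double bond. The formal charges on N5 and N6 are gone in the product as drawn, and the hydrogen stays on C8.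

As drawn, the four groups fall into two pairs. In the propyl and methoxymethyl members the atom on C3 is a methylene carbon with two hydrogens. The methoxymethyl group has an oxygen on that carbon, where the propyl group continues as a carbon chain. In the trifluoromethyl and oxazol-2-yl members the atom on C3 bears no hydrogen. The trifluoromethyl carbon carries three fluorines. The oxazol-2-yl group is a five-membered ring, and its attached carbon stands between the ring oxygen and the ring nitrogen.

Several questions stand open. How high is the barrier in each member? Which other quantity changes along with it: the reaction energy, the distances across the new bonds, or the charge at the cyano group?

For the energies that come next, the level is ωB97M-V/def2-TZVP//B3LYP-D3(BJ)/def2-SVP in the gas phase and the energies are given in electronic energy, unless something else is named; a barrier is counted from the separated molecules. The first question concerns the height of the climb for the four pairs of molecules. In rising order of the barrier in electronic energy above the separated molecules at ωB97M-V/def2-TZVP//B3LYP-D3(BJ)/def2-SVP in the gas phase: the trifluoromethyl member, 17.2 kcal/mol; the oxazol-2-yl member, 20.5 kcal/mol; the methoxymethyl member, 23.4 kcal/mol; the propyl member, 25.6 kcal/mol. Between them the series spans a range of 8.4 kcal/mol between the lowest and the highest value of the barrier in electronic energy above the separated molecules at ωB97M-V/def2-TZVP//B3LYP-D3(BJ)/def2-SVP in the gas phase in the series.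

Now the reaction energies of the four ring closures. In rising order of the reaction energy in electronic energy between the separate, relaxed molecules of the two sides at ωB97M-V/def2-TZVP//B3LYP-D3(BJ)/def2-SVP in the gas phase: the trifluoromethyl member, -13.0 kcal/mol, and the oxazol-2-yl member, -12.5 kcal/mol, about the same; the methoxymethyl member, -9.4 kcal/mol; the propyl member, -6.7 kcal/mol. Does the reaction energy go along with the barrier here? Among the four members, in every pair that differs in both, the lower barrier in electronic energy above the separated molecules at ωB97M-V/def2-TZVP//B3LYP-D3(BJ)/def2-SVP in the gas phase goes with the lower reaction energy between the separate, relaxed molecules of the two sides; in one further pair the barrier differs though the reaction energy does not. The next quantity is geometric: the distances across the two new bonds at the transition state.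

The optimised structures have C8-C3 at 1.97 Å at the transition state of the propyl member and C8-C3 at 1.96 Å at the transition state of the methoxymethyl member. The two remaining members have C8-C3 at 1.96 Å at the transition state of the trifluoromethyl member and C8-C3 at 1.95 Å at the transition state of the oxazol-2-yl member. Which distances belong to the second new bond? In rising order of the length of N6-N4 at the transition state: the propyl member, 2.18 Å, and the methoxymethyl member, 2.20 Å, about the same; the oxazol-2-yl member, 2.27 Å, and the trifluoromethyl member, 2.30 Å, about the same. Does the N6-N4 distance at the transition state go along with the barrier? Among the four members, in every pair that differs in both, the lower barrier in electronic energy above the separated molecules at ωB97M-V/def2-TZVP//B3LYP-D3(BJ)/def2-SVP in the gas phase goes with the longer N6-N4 distance at the transition state; in two further pairs the barrier differs though that distance does not. Distances are one measure of a new bond, and bond orders are another.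

Bond orders are Wiberg bond orders in the IAO basis and charges are IAO charges, at B3LYP-D3(BJ)/def2-SVP. How far has each new bond come on the way from the separate molecules to the ring? C8-C3 stands at 46% of its change in bond order at the transition state of the propyl member, and N6-N4 stands at 32% of its change in bond order. With the oxygen in the chain, C8-C3 stands at 47% of its change in bond order at the transition state of the methoxymethyl member, and N6-N4 stands at 31% of its change in bond order. On the partner with three fluorines, C8-C3 stands at 46% of its change in bond order at the transition state of the trifluoromethyl member, and N6-N4 stands at 27% of its change in bond order. For the partner with the ring on C3, C8-C3 stands at 46% of its change in bond order at the transition state of the oxazol-2-yl member, and N6-N4 stands at 28% of its change in bond order. Two of the members have a fact of their own to add: at the transition state of the trifluoromethyl member, N6-N4 is less advanced than C8-C3, and at the transition state of the oxazol-2-yl member, N6-N4 is less advanced than C8-C3. As to the place of the saddle point along the path, the transition state is early in all four members.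

The last quantity is charge, read at the two atoms of the cyano group. At the nitrogen end, in rising order of the charge on N4 at the transition state: the methoxymethyl member, -0.30 e, and the propyl member, -0.30 e, and the oxazol-2-yl member, -0.29 e, about the same; the trifluoromethyl member, -0.26 e. At C3, the atom that bears the varied group, the calculation has a charge of 0.09 e on C3 at the transition state of the propyl member and a charge of 0.07 e on C3 at the transition state of the methoxymethyl member. The two remaining members show a charge of 0.06 e on C3 at the transition state of the oxazol-2-yl member and a charge of 0.02 e on C3 at the transition state of the trifluoromethyl member. Does the charge on C3 at the transition state go along with the barrier? Among the four members, in every pair that differs in both, the lower barrier in electronic energy above the separated molecules at ωB97M-V/def2-TZVP//B3LYP-D3(BJ)/def2-SVP in the gas phase goes with the less positive charge on C3 at the transition state; in two further pairs the barrier differs though that charge does not.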